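Question: in the step `CC[C@:8]1(c2ccccn2)[CH2:3][C:4](=O)[O:9]1>>CC[C:8](c1ccccn1)=[O:9].O=[C:4]=[CH2:3]`, which molecules stand on the two sides, and which bonds between the labelled atoms are gone or new?

C8 carries an ethyl group and a pyridine ring, joined through the ring carbon next to its nitrogen, and the methylene carbon C3 beside it links C8 to the carbonyl carbon C4. As drawn, from left to right, this step is a [2+2] cycloreversion of a beta-lactone to a ketene and a carbonyl compound.

The left side is one molecule, `CC[C@:8]1(c2ccccn2)[CH2:3][C:4](=O)[O:9]1`, a lactone with a four-membered ring of C8, C3, C4 and O9. O9 is the ring oxygen of its ester group, and C8 is drawn as a stereocentre. The right side holds two molecules. One is the ketone `CC[C:8](=[O:9])c1ccccn1`, which keeps the ethyl group and the pyridine ring on C8 and has O9 as its carbonyl oxygen. The other is ketene, `[CH2:3]=[C:4]=O`, with C3 as its methylene end and C4 as its central carbon, still bearing the carbonyl oxygen of the lactone.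

Two bonds break: C3-C8 and O9-C4. The product side joins pairs of atoms that were already bonded in the lactone, and what is new there is two double bonds. C8-O9 rises to a double bond in the ketone. C3-C4 rises to a double bond in ketene. C8 ends as a carbonyl carbon, and its stereocentre is gone.

For both reaction energies the reactant side's energy is taken off the product side's: a difference between the separate, relaxed molecules of the two sides; geometries, harmonic frequencies and energies are all computed at B3LYP-D3(BJ)/def2-SVP in the gas phase; throughout this class one molecule becomes two; each species counts as an ideal gas at 1 atm, 298.15 K. The correction of this step is -17.4 kcal/mol: its reaction energy is 26.9 kcal/mol in electronic energy and 9.5 kcal/mol in free energy. The entropy term alone comes to -13.7 kcal/mol: two molecules move and turn freely where one did, and what was vibration is now free motion; the remaining -3.7 kcal/mol of the correction comes from zero-point energy and thermal enthalpy. Whatever the class, over 8,144 computed steps in which one molecule becomes two, the largest with 24 non-hydrogen atoms, the corrections centre on a median of -15.1 kcal/mol, with four in five between -17.1 kcal/mol and -13.3 kcal/mol; where no class is known, take 15.1 kcal/mol off the electronic reaction energy and keep a margin of 2.0 kcal/mol. The margin is too narrow for some kinds of splitting, though, which take off about 18 kcal/mol. In this one class 167 steps are counted: median correction -17.5 kcal/mol, four fifths of them between -18.4 kcal/mol and -16.9 kcal/mol; this step lies inside that range. To estimate the reaction energy in free energy of a further step of this class, take 17.5 kcal/mol off its electronic reaction energy and allow 0.9 kcal/mol, that range's farthest reach from its median; the two margins come from how far the corrections scatter; the error of the level itself is in neither. For this step the coarser estimate is 11.8 kcal/mol, the computed value 9.5 kcal/mol: 2.3 kcal/mol away, outside the coarser rule's margin of 2.0 kcal/mol. The class's rule yields 26.9 kcal/mol less 17.5 kcal/mol, that is 9.4 kcal/mol, and leaves 0.1 kcal/mol to the computed 9.5 kcal/mol: inside the class's margin of 0.9 kcal/mol; here the class's rule comes nearer.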